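What is the barrier of the step `C[C:8]1=[CH:9][CH2:1][CH2:3][CH:5]=[C:10]1C=O.N#C/[CH:2]=[CH:6]/C#N>>C[c:8]1[cH:9][cH:1][cH:3][cH:5][c:10]1C=O.N#C[CH2:2][CH2:6]C#N`, and how does its number change with the kind of energy and with the level of theory?

H1-C2 and H3-C6 form, and H1-C1 and C3-H3 break. As drawn, from left to right, this step is a transfer of two hydrogens from a dihydroarene to an alkene, drawn as one step. Both hydrogens leave neighbouring ring carbons of `C[C:8]1=[CH:9][CH2:1][CH2:3][CH:5]=[C:10]1C=O`: C1 and C3 are the two saturated ring atoms, joined to each other, and the six-membered ring around them carries a methyl group on C8 and a formyl group on C10. Both hydrogens arrive on the alkene carbons of `N#C/[CH:2]=[CH:6]/C#N`, C2 and C6, each of which bears a cyano group. C2-C6 drops to a single bond in `N#CCCC#N`. C1-C3 gains double-bond character, and the ring of `Cc1ccccc1C=O` is a benzene ring.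

How high does the saddle point between these two sides stand? What becomes of that height in each kind of energy, and what becomes of it at other levels on the same geometries?

The setting, unless another is named: electronic energy, ωB97M-V/def2-TZVP//B3LYP-D3(BJ)/def2-SVP, the gas phase, with a barrier measured from the separated molecules. The calculation finds a 30.8 kcal/mol barrier in electronic energy above the separated molecules at ωB97M-V/def2-TZVP//B3LYP-D3(BJ)/def2-SVP in the gas phase.

Now the kinds of energy, one at a time. With zero-point energy included, the step faces a 27.6 kcal/mol barrier in electronic energy with zero-point energy above the separated molecules at ωB97M-V/def2-TZVP//B3LYP-D3(BJ)/def2-SVP in the gas phase. The enthalpy of activation is the difference in enthalpy between the saddle point and the separated molecules, the electronic energy corrected by zero-point and thermal terms. Next stands a 27.1 kcal/mol barrier in enthalpy above the separated molecules at ωB97M-V/def2-TZVP//B3LYP-D3(BJ)/def2-SVP in the gas phase. Passing to free energy, the step faces a 39.6 kcal/mol barrier in free energy (harmonic, 1 atm) above the separated molecules at ωB97M-V/def2-TZVP//B3LYP-D3(BJ)/def2-SVP in the gas phase. A different treatment of the low modes leads to a 40.8 kcal/mol barrier in free energy (low modes after Grimme, 1 atm) above the separated molecules at ωB97M-V/def2-TZVP//B3LYP-D3(BJ)/def2-SVP in the gas phase. A change of standard state yields the last pair, a 37.7 kcal/mol barrier in free energy (harmonic, 1 M) above the separated molecules at ωB97M-V/def2-TZVP//B3LYP-D3(BJ)/def2-SVP in the gas phase and a 38.9 kcal/mol barrier in free energy (low modes after Grimme, 1 M) above the separated molecules at ωB97M-V/def2-TZVP//B3LYP-D3(BJ)/def2-SVP in the gas phase.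

Now the level of theory, with the geometries kept as they are. The barrier in electronic energy above the separated molecules in the gas phase, always with the saddle point and the minima on both sides as optimised at B3LYP-D3(BJ)/def2-SVP, comes to 19.9 kcal/mol at B3LYP-D3(BJ)/def2-SVP, 29.4 kcal/mol at M06-2X/def2-TZVP, 19.6 kcal/mol at PBE0-D3(BJ)/def2-TZVP, 24.6 kcal/mol at ωB97X-D/def2-SVP and 30.8 kcal/mol at ωB97M-V/def2-TZVP. Taking the levels one at a time against the level of the geometries, from B3LYP-D3(BJ)/def2-SVP to M06-2X/def2-TZVP//B3LYP-D3(BJ)/def2-SVP the barrier, counted from the separated molecules, rises by 9.5 kcal/mol; both barriers are in electronic energy in the gas phase. Next, from B3LYP-D3(BJ)/def2-SVP to ωB97X-D/def2-SVP//B3LYP-D3(BJ)/def2-SVP the barrier, counted from the separated molecules, rises by 4.7 kcal/mol; both barriers are in electronic energy in the gas phase. Last, from B3LYP-D3(BJ)/def2-SVP to PBE0-D3(BJ)/def2-TZVP//B3LYP-D3(BJ)/def2-SVP the barrier, counted from the separated molecules, moves by 0.3 kcal/mol: the two values count as about the same; both barriers are in electronic energy in the gas phase.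

Where does the step lead? The step has a reaction energy of -37.8 kcal/mol in electronic energy between the minima at the two ends of the path at B3LYP-D3(BJ)/def2-SVP in the gas phase. The path has a reaction energy of -39.3 kcal/mol in electronic energy between the minima at the two ends of the path at ωB97M-V/def2-TZVP//B3LYP-D3(BJ)/def2-SVP in the gas phase.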